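Start with what the forecaster had in front of it, and what it lacked. It was given the structures, the bonds that change, the level, the medium and the question; it saw no number of the calculation, neither an energy nor a length. You begin from the same place, so here is the step as drawn: `C/[CH:2]=[CH:7]/[CH2:8][O:6]/[CH:5]=[CH:4]\c1ccc(F)cc1>>C[C@@H:2]([CH:7]=[CH2:8])[C@H:4](c1ccc(F)cc1)[CH:5]=[O:6]`. The step drawn here, read from left to right, is a Claisen-type [3,3]-sigmatropic rearrangement of an allyl vinyl or allyl aryl ether, sulfide or amine.

What can you read off the drawing? C2 carries the methyl group and is double-bonded to C7. C7 is joined to C8, C8 to O6 and O6 to C5. C5 is double-bonded to C4, which bears the fluorophenyl ring. That makes a chain of six atoms, and its two ends, C2 and C4, are the atoms that bond to each other, so a ring closes. O6-C8 breaks and C4-C2 forms. In the drawing, C5-O6 rises to a double bond and C8-C7 rises to a double bond, while C4-C5 drops to a single bond and C7-C2 drops to a single bond.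

What did the forecaster make of this? The forecaster reasoned that groups on the two joining carbons should favour a compact, associative transition state. It expected the methyl and aryl groups to stabilise partial radical or anionic character at those centres. How high should the climb be? The forecaster expected conjugation at C4 to pull the barrier down, while a free-energy penalty for tying the chain into a ring should push it up. And the geometry? The forecaster expected the associative bias to keep the forming C4-C2 distance short. It expected O6-C8 to be stretched but still largely intact. The forecaster reasoned that both bonds would be about equally changed, and that the transition state would be central.

Now open the calculation, beginning with the energies. One convention covers them: unless the sentence names something else, read every energy as free energy (harmonic, 1 M) at ωB97M-V/def2-TZVP on geometries from B3LYP-D3(BJ)/def2-SVP in the gas phase and every barrier as measured from the minimum at the reactant end of the path. The step as a whole comes out with a reaction energy of -12.0 kcal/mol at ωB97M-V/def2-TZVP//B3LYP-D3(BJ)/def2-SVP in the gas phase, in free energy (harmonic, 1 M), between the minima at the two ends of the path. How high is the climb on the way there? The path passes over a barrier of 30.7 kcal/mol at ωB97M-V/def2-TZVP//B3LYP-D3(BJ)/def2-SVP in the gas phase, in free energy (harmonic, 1 M), above the minimum at the reactant end of the path. The blind forecast of 28.0 kcal/mol for the barrier in free energy (harmonic, 1 M) above the minimum at the reactant end of the path at ωB97M-V/def2-TZVP//B3LYP-D3(BJ)/def2-SVP in the gas phase was 2.7 kcal/mol too low.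

Turn next to the structure at the top of that climb. The transition state has a single imaginary frequency of 324i cm-1, and its reacting atoms form a ring of six atoms in a chair. How long is the new carbon-carbon bond once it is made? The calculation reports C4-C2 measuring 1.57 Å at the product end of the path. And how far apart are those two atoms at the top? The optimised structure has C4-C2 measuring 2.52 Å at the transition state; the forecast of 2.15 Å for C4-C2 was 0.37 Å too short.

Now take the bond that breaks. It starts as O6-C8 measuring 1.43 Å at the reactant end of the path. Moving up the path, you reach O6-C8 measuring 2.07 Å at the transition state; the forecast of 1.95 Å for O6-C8 was 0.12 Å too short, which counts as a hit.

Lengths are one measure, and bond orders are another, with charges beside them. Here is the convention for both: bond orders are Wiberg bond orders in the IAO basis and charges are IAO charges, at B3LYP-D3(BJ)/def2-SVP. The two bonds that form and break stand at C4-C2 with a bond order of 0.23 at the transition state and O6-C8 with a bond order of 0.33. That leaves O6-C8 more broken than the largely intact bond the forecaster expected. Around the ring you find C5-O6 with a bond order of 1.45 and C8-C7 with a bond order of 1.45. Beside them come C4-C5 with a bond order of 1.42 and C7-C2 with a bond order of 1.49.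

What about the atoms of the bond that breaks? The oxygen carries a charge of -0.33 e on O6 at the reactant end of the path and then a charge of -0.44 e on O6 at the transition state. Its old partner carries a charge of -0.04 e on C8 at the reactant end of the path and then a charge of -0.14 e on C8 at the transition state.

How far has each bond come? C4-C2 has made 25% of its change in bond order, and O6-C8 has made 65% of its change in bond order. The two bonds are thus less equally changed than the forecaster expected. O6-C8 is further along than C4-C2 at the transition state. The motion across the top tells you this as well: of the stretching of the two forming and breaking bonds in the imaginary mode, O6-C8 makes up 63%. The path has a single stage. Now put the two bonds on one scale: the two forming and breaking bonds have made 45% of their change in bond order on average at the transition state.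

Where does that place the transition state? The blind forecast that the transition state would be central holds: the transition state is central.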